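As drawn, the dipole `[CH2:3]=[N+:9]=[N-:5]` offers a methylene end, C3, and a terminal nitrogen, N5, with N9 between them. The alkene `C[Si](C)(C)[C:4](C)=[CH2:7]` has an unsubstituted methylene end, C7, while C4 bears a methyl group and a trimethylsilyl group. The new bonds are C3-C7 and N5-C4, and they give the ring of `C[Si](C)(C)[C@:4]1(C)[N:5]=[N:9][CH2:3][CH2:7]1`, in which C4 is a quaternary carbon next to the azo unit.

The forecaster reasoned that two sigma bonds would replace two pi bonds as the ring closes, so that energy should be released. It expected the release to be trimmed, since the nitrogen-nitrogen double bond would remain and the quaternary carbon with its silyl group should cost something. For the barrier, the forecaster argued that the methyl and silyl groups would do nothing to help the alkene accept electrons from the dipole carbon. It also expected the approach of nitrogen to the substituted carbon to be costly, so the addition should be slow beside one to an acrylate.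

A convention is needed at this point: barriers are counted from the separated molecules; unless something else is named they are given in electronic energy, in the gas phase, at ωB97M-V/def2-TZVP//B3LYP-D3(BJ)/def2-SVP. For this saddle point, whose reacting atoms form a ring of five, the calculation gives a 14.7 kcal/mol barrier in electronic energy above the separated molecules at ωB97M-V/def2-TZVP//B3LYP-D3(BJ)/def2-SVP in the gas phase. Concerning that height, the blind forecast of 18.0 kcal/mol for the barrier in electronic energy above the separated molecules at ωB97M-V/def2-TZVP//B3LYP-D3(BJ)/def2-SVP in the gas phase came out 3.3 kcal/mol too high. The blind forecast of -40.0 kcal/mol for the reaction energy in electronic energy between the separate, relaxed molecules of the two sides at ωB97M-V/def2-TZVP//B3LYP-D3(BJ)/def2-SVP in the gas phase came out exactly right, which counts as a hit.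

The kind of energy comes next. With vibrations included, going from electronic energy to electronic energy with zero-point energy at B3LYP-D3(BJ)/def2-SVP in the gas phase raises the barrier, counted from the separated molecules, by 1.8 kcal/mol. As for the enthalpy, going from electronic energy to enthalpy at B3LYP-D3(BJ)/def2-SVP in the gas phase moves the barrier, counted from the separated molecules, by 1.0 kcal/mol, which counts as about the same. The free energy is another matter: going from electronic energy to free energy (harmonic, 1 atm) at B3LYP-D3(BJ)/def2-SVP in the gas phase raises the barrier, counted from the separated molecules, by 13.6 kcal/mol. With the low modes treated differently, the same saddle point shows a 28.5 kcal/mol barrier in free energy (low modes after Grimme, 1 atm) above the separated molecules at ωB97M-V/def2-TZVP//B3LYP-D3(BJ)/def2-SVP in the gas phase. The standard state of a free energy for a dissolved species is a fixed concentration of one mole per litre in place of a fixed pressure of the ideal gas. Referred to that state, the result is a 26.4 kcal/mol barrier in free energy (harmonic, 1 M) above the separated molecules at ωB97M-V/def2-TZVP//B3LYP-D3(BJ)/def2-SVP in the gas phase.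

The level of theory remains, with the structures kept unchanged: on the geometries optimised at B3LYP-D3(BJ)/def2-SVP, the saddle point's and those of the minima on both sides, the barrier in electronic energy above the separated molecules in the gas phase comes to 10.3 kcal/mol at B3LYP-D3(BJ)/def2-SVP, 11.9 kcal/mol at PBE0-D3(BJ)/def2-TZVP, 13.9 kcal/mol at ωB97X-D/def2-SVP and 14.7 kcal/mol at ωB97M-V/def2-TZVP. Against the level of the geometry, going from B3LYP-D3(BJ)/def2-SVP to PBE0-D3(BJ)/def2-TZVP//B3LYP-D3(BJ)/def2-SVP, in electronic energy in the gas phase, raises the barrier, counted from the separated molecules, by 1.5 kcal/mol. Likewise, going from B3LYP-D3(BJ)/def2-SVP to ωB97X-D/def2-SVP//B3LYP-D3(BJ)/def2-SVP, in electronic energy in the gas phase, raises the barrier, counted from the separated molecules, by 3.6 kcal/mol.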